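`N#CC[C:6]#[N+:1][S-:5].c1csc([CH:3]=[O:8])c1`

A cyanomethyl group sits on C6 and a thiophene ring on C3 in the reaction `N#CC[C:6]#[N+:1][S-:5].c1csc([CH:3]=[O:8])c1>>N#CC[C:6]1=[N:1][S:5][C@H:3](c2cccs2)[O:8]1`. The step drawn here, read from left to right, is a 1,3-dipolar cycloaddition of a nitrile sulfide to a carbonyl group. The molecule `N#CC[C:6]#[N+:1][S-:5]` is the nitrile sulfide. Its three-atom unit runs from C6 through N1 to S5, with a triple bond between C6 and N1, a formal positive charge on N1 and a formal negative charge on S5. C6 carries a methylene group, and that methylene carbon carries the cyano group, so the cyano group stands one atom away from the reacting carbon. The other molecule, `c1csc([CH:3]=[O:8])c1`, is an aldehyde of thiophene. C3 is its carbonyl carbon, double-bonded to O8, and it bears one hydrogen and the thiophene ring. The ring is attached through the carbon next to its own sulfur atom. Two bonds form in this step: C6-O8 joins the carbon end of the three-atom unit to the carbonyl oxygen, and S5-C3 joins the sulfur end of that unit to the carbonyl carbon. No bond breaks outright: C6-N1 drops to a double bond and O8-C3 drops to a single bond. The product `N#CC[C:6]1=[N:1][S:5][C@H:3](c2cccs2)[O:8]1` contains a five-membered ring of one oxygen, one sulfur, one nitrogen and two carbon atoms, and it is drawn without formal charges. Going round this ring, O8 links C6 to C3, C3 is bonded to S5, S5 is bonded to N1, and N1 returns to C6 through the double bond. C6 has three neighbours in the product: N1, O8 and the methylene carbon. C3 has four: O8, S5, its hydrogen and the thiophene ring. It is a stereocentre, drawn with one configuration. S5 and O8 each have two neighbours in the product, where each had one in the reactants. The cyano group, the methylene group and the thiophene ring reappear unchanged in the product, and none of their bonds stands among those that change.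

Energies are electronic, at B3LYP-D3(BJ)/def2-SVP in the gas phase, counted from the complex of the two partners; how far a bond has come means the share made of its change in Wiberg bond order between the path's two ends. The barrier comes to 10.1 kcal/mol, the reaction energy to -22.0 kcal/mol. At the saddle point C6-O8 measures 1.89 Å (bond order 0.35) and S5-C3 measures 2.73 Å (bond order 0.28). There the two forming bonds have come 32% of their way on the mean; in its class, 56 steps computed alike, the median is 32% and eight of ten lie between 29% and 34%: this step lies inside that span. Cut in two at their median reaction energy, -23.5 kcal/mol, these steps stand so: the more downhill half has its saddle points at a median of 31%, the other half at 32%: within a point of each other: in this class the two halves do not part; this step is of the less downhill half. Three classes computed alike, in the order of their median reaction energies, each with that median and with the median of how far the bonds have come at its saddle points: 342 steps of the kind an intramolecular Diels-Alder reaction: -36.4 kcal/mol, 35%; this step's own class, 56 steps: -23.5 kcal/mol, 32%; 85 steps of the kind a retro-hetero-Diels-Alder loss of sulfur dioxide from a sultine to a diene: +7.3 kcal/mol, 55%. A next step of this step's class has 3 points to allow for around the class's median: eight of ten or more of its steps keep within that. For steps of this kind the more reliable ωB97M-V/def2-TZVP puts the reaction energy about 13 kcal/mol lower than B3LYP-D3(BJ)/def2-SVP does, which would make it about -35 kcal/mol for this step. At ωB97M-V/def2-TZVP the median reaction energy for this step's class would be about -36 kcal/mol in place of -23.5 kcal/mol.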